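Look at the reactant `COC(=O)C[C:9]([CH2:4][O:8][CH:1]=[CH2:7])=[CH2:3]` and read what sits where. O8 carries a vinyl group, C1 and C7, on one side and the methylene C4 on the other. C4 hangs on C9, which is doubly bonded to the methylene end C3 and also bears a side chain that leads to a methyl ester. Which bonds must change to reach `COC(=O)C[C:9](=[CH2:4])[CH2:3][CH2:7][CH:1]=[O:8]`? C7-C3 forms and O8-C4 breaks. C1-O8 rises to a double bond, as does C4-C9. C7-C1 drops to a single bond, and so does C9-C3. At the saddle point the reacting atoms form a ring of six atoms, in the boat shape.

What would you say about the energies with nothing but these drawings? The forecaster reasoned that the boat shape should cost something through eclipsing of the two three-atom units and a repulsive approach of C1 and C9 across the ring. It thought that the side chain on C9 lies outside the reacting array, so the barrier should stay near that of the unsubstituted parent plus the boat penalty. For the reaction energy, the forecaster argued that the new aldehyde carbonyl should make the exchange of bonds clearly exothermic, and that no conjugation would be gained or lost.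

Now you need a convention: what follows is electronic energy at ωB97M-V/def2-TZVP on geometries from B3LYP-D3(BJ)/def2-SVP in the gas phase wherever nothing else is named, with each barrier counted from the reactant at its lowest located minimum. For this saddle point the calculation gives a barrier in electronic energy above the reactant at its lowest located minimum at ωB97M-V/def2-TZVP//B3LYP-D3(BJ)/def2-SVP in the gas phase that comes to 38.0 kcal/mol. On the height of the climb, the blind forecast of 33.0 kcal/mol for the barrier in electronic energy above the reactant at its lowest located minimum at ωB97M-V/def2-TZVP//B3LYP-D3(BJ)/def2-SVP in the gas phase was 5.0 kcal/mol too low. The blind forecast of -18.0 kcal/mol for the reaction energy in electronic energy between the separate, relaxed molecules of the two sides at ωB97M-V/def2-TZVP//B3LYP-D3(BJ)/def2-SVP in the gas phase was 1.5 kcal/mol too low, which counts as a hit.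

Is that the only barrier you can quote? Walk through the kinds of energy. With vibrations at their lowest level included, going from electronic energy to electronic energy with zero-point energy at B3LYP-D3(BJ)/def2-SVP in the gas phase moves the barrier, counted from the reactant at its lowest located minimum, by 0.9 kcal/mol, which counts as about the same. One kind further on, going from electronic energy to enthalpy at B3LYP-D3(BJ)/def2-SVP in the gas phase lowers the barrier, counted from the reactant at its lowest located minimum, by 1.6 kcal/mol. Next, going from electronic energy to free energy (harmonic, 1 atm) at B3LYP-D3(BJ)/def2-SVP in the gas phase raises the barrier, counted from the reactant at its lowest located minimum, by 1.8 kcal/mol. And if the low modes are handled after Grimme, going from electronic energy to free energy (low modes after Grimme, 1 atm) at B3LYP-D3(BJ)/def2-SVP in the gas phase moves the barrier, counted from the reactant at its lowest located minimum, by 0.6 kcal/mol, which counts as about the same. What does the standard state do? It fixes the reference concentration, for dissolved species one mole per litre, at which every species is counted. At the molar standard state you find a barrier in free energy (harmonic, 1 M) above the reactant at its lowest located minimum at ωB97M-V/def2-TZVP//B3LYP-D3(BJ)/def2-SVP in the gas phase that comes to 39.9 kcal/mol.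

And from where do you count? Start at the other zero and you have a barrier in electronic energy above the minimum at the reactant end of the path at ωB97M-V/def2-TZVP//B3LYP-D3(BJ)/def2-SVP in the gas phase that comes to 35.9 kcal/mol.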